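Let us read the drawing before we ask the calculation anything. The reactant is `[H]/N=[C:3](/C)[C:5](=C)[C:8](O)=[O:2]`. Look at C3: it is an imine carbon, double-bonded to a nitrogen that bears one hydrogen, and it carries a methyl group. Its remaining bond goes to C5. What sits on C5? A terminal methylene group, joined by a double bond, and the carboxylic acid carbon C8. C8 in turn holds a hydroxyl group and the carbonyl oxygen O2.

Now the product, `[H]/N=[C:3](/C)[O:2][C:8](O)=[C:5]=C`. The imine carbon has moved. C5-C3 breaks, and C3-O2 forms. In the drawing C8-O2 drops to a single bond, and C8-C5 rises to a double bond, so C5 ends up with two double bonds, one to the methylene carbon and one to C8. Which atoms take part? C3, C5, C8 and O2, and you can trace them round as a ring of four atoms at the transition state.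

That leaves you with questions that the drawing cannot answer. Where do the atoms stand, and what is the energy, near the start of the stretch in which the bonds change? Where on that stretch does the transition state lie? How high is the barrier? Does everything happen in a single sweep?

Two conventions come next, and then we walk. For the energies, barriers are counted from the minimum at the reactant end of the path; unless something else is named they are given in electronic energy, in the gas phase, at B3LYP-D3(BJ)/def2-SVP. For the bonds, by bond order is meant the Wiberg bond order in the IAO basis.

Begin at the reactant end and keep your eye on two distances, the one from C3 to O2 and the one from C3 to C5. The calculation finds that at 3% of the stretch of the path in which the bonds change the electronic energy at B3LYP-D3(BJ)/def2-SVP in the gas phase is 24.8 kcal/mol above the minimum at the reactant end of the path, with C3-O2 at 2.24 Å (bond order 0.04), C5-C3 at 1.62 Å (0.92).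

Now move on along the path and ask the same of the same two contacts at its top. Where is that top? According to the calculation, the transition state lies at 59% of the stretch of the path in which the bonds change. There, at 59% of the stretch of the path in which the bonds change the electronic energy at B3LYP-D3(BJ)/def2-SVP in the gas phase is 76.5 kcal/mol above the minimum at the reactant end of the path, with C3-O2 at 1.73 Å (bond order 0.51), C5-C3 at 2.10 Å (0.35). How does that place the saddle point? By the calculation, judged by how far the bond changes have come, the transition state is central.

You can also ask each bond on its own where its midpoint falls. For the bond that is made, C3-O2 reaches half of its change at 58% of the stretch of the path in which the bonds change. For the bond that is given up, C5-C3 reaches half of its change at 50% of that stretch.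

And the question of the sweep? The calculation says that along the path the bonds change in one stage.

What remains is the height. For the shift of the imine carbon the calculation gives a barrier of 76.5 kcal/mol in electronic energy above the minimum at the reactant end of the path at B3LYP-D3(BJ)/def2-SVP in the gas phase. Energies taken on the same geometries give a barrier of 79.3 kcal/mol in electronic energy above the minimum at the reactant end of the path at ωB97M-V/def2-TZVP//B3LYP-D3(BJ)/def2-SVP in the gas phase.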